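Which bonds have to be made and broken when these two molecules react: `C/[CH:3]=[CH:6]/[CH:2]=[CH2:5].N#C[C:7]#[C:8]C#N>>C[C@H:3]1[CH:6]=[CH:2][CH2:5][C:7](C#N)=[C:8]1C#N`?

The step drawn here, read from left to right, is a Diels-Alder reaction with an alkyne as the dienophile.

Two bonds have to form, C5-C7 and C3-C8, and no bond breaks outright; the remaining four changes are changes of bond order. To see where those four lie, take the two molecules in turn.

The molecule on the left is a chain of five carbons with two double bonds. C5, C2, C6 and C3 run along the chain, and the methyl group on C3 supplies the fifth carbon. C5-C2 and C6-C3 are the double bonds, and the single bond C2-C6 joins them. C5 is a methylene end with two hydrogens, C2 and C6 carry one hydrogen each, and C3 carries one hydrogen and the methyl group.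

The molecule on the right is an alkyne with no hydrogen at all. C7 and C8 share the triple bond, and each of them bears one cyano group, so its two ends are alike as drawn.

Now join them. The methylene end C5 bonds to C7, and the methyl-bearing end C3 bonds to C8. In the same step, C2-C6 rises to a double bond, C5-C2 and C6-C3 each drop to a single bond, and C7-C8 drops from a triple to a double bond.

What is new in the product is a six-membered carbon ring, and its two double bonds are C2-C6 and C7-C8. C3 is now a stereocentre, and each cyano group now stands on a ring double bond.

On geometries from B3LYP-D3(BJ)/def2-SVP throughout: electronic energies in the gas phase, with barriers from the separated molecules.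

+5.7 kcal/mol: by so much this step's barrier moves from B3LYP-D3(BJ)/def2-SVP, 8.7 kcal/mol, to ωB97M-V/def2-TZVP, 14.4 kcal/mol.

The class's own record, 78 steps computed alike: a median move of +5.5 kcal/mol, eight of ten from +3.9 kcal/mol to +7.8 kcal/mol: this step lies inside that span.

What to allow for on a next step of this class computed alike: 2.3 kcal/mol around the barrier at B3LYP-D3(BJ)/def2-SVP with the class's median added, as in eight of ten or more of these steps.

For this step the sum is 14.2 kcal/mol and the barrier at ωB97M-V/def2-TZVP 14.4 kcal/mol: 0.2 kcal/mol apart, within the allowance.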